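`CC(=O)[N-:5]/[N+:1](C)=[N:4]/C(F)F.FC(F)(F)[C:9]#[CH:6]>>CC(=O)[N:5]1[N:1](C)[N:4](C(F)F)[C:9](C(F)(F)F)=[CH:6]1`

`CC(=O)[N-:5]/[N+:1](C)=[N:4]/C(F)F.CO[C:9]#[CH:6]>>CO[C:9]1=[CH:6][N:5](C(C)=O)[N:1](C)[N:4]1C(F)F`

The pair shown is made of two reactions of a single class: from left to right as drawn, a 1,3-dipolar cycloaddition of an azimine to an alkyne each time.

The trifluoromethyl member and the methoxy member start from one and the same azimine, `CC(=O)[N-:5]/[N+:1](C)=[N:4]/C(F)F`. Its chain of three nitrogen atoms runs from N5 through N1 to N4: N5 carries an acetyl group and a formal negative charge, N1 a methyl group and a formal positive charge, and N4, joined to N1 by a double bond, a difluoromethyl group. The second molecule on the left-hand side is a terminal alkyne with a triple bond between C9 and C6, where C6 bears the hydrogen: `FC(F)(F)[C:9]#[CH:6]` in the trifluoromethyl member, `CO[C:9]#[CH:6]` in the methoxy member. The right-hand side of each reaction is a single molecule, an uncharged ring of five atoms in the sequence N5, N1, N4, C9, C6: `CC(=O)[N:5]1[N:1](C)[N:4](C(F)F)[C:9](C(F)(F)F)=[CH:6]1` for the trifluoromethyl member, `CO[C:9]1=[CH:6][N:5](C(C)=O)[N:1](C)[N:4]1C(F)F` for the methoxy member. Two bonds form, N4-C9 and N5-C6. Every pair of atoms bonded on the left-hand side remains bonded on the right-hand side. N4-N1 drops to a single bond, and C9-C6, a triple bond on the left-hand side, is a double bond on the right-hand side. The one group changed from one member to the other stands on C9: a trifluoromethyl group, attached through its carbon, or a methoxy group, attached through its oxygen. On the left-hand side it sits on an alkyne carbon, and on the right-hand side on the ring carbon bonded to N4 and C6, in each case directly on an atom whose bonds change.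

Reactants and products keep the structures optimised at B3LYP-D3(BJ)/def2-SVP, at whichever level their energy is computed; only the level changes; the reaction energies stay electronic and in the gas phase; which member has the lower, that is the more negative, reaction energy is said only for differences above 1.0 kcal/mol; for both members the reaction energy is taken between the separate, relaxed molecules of the two sides, right-hand side less left-hand side.

At B3LYP-D3(BJ)/def2-SVP the trifluoromethyl member shows a reaction energy of -76.4 kcal/mol, the methoxy member one of -75.1 kcal/mol, so that the trifluoromethyl member lies 1.3 kcal/mol lower.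

For the reaction energy at ωB97M-V/def2-TZVP the calculation returns -75.2 kcal/mol for the trifluoromethyl member and -75.0 kcal/mol for the methoxy member: too close to call, the difference being 0.2 kcal/mol.

On paper, the methoxy member's reaction forwards and the trifluoromethyl member's backwards add up to an exchange, whose energy is the methoxy member's reaction energy less the trifluoromethyl member's.

Between B3LYP-D3(BJ)/def2-SVP and ωB97M-V/def2-TZVP the shifts in reaction energy are +1.2 kcal/mol for the trifluoromethyl member, +0.1 kcal/mol for the methoxy member; the difference reads +1.3 kcal/mol at B3LYP-D3(BJ)/def2-SVP and +0.2 kcal/mol at ωB97M-V/def2-TZVP and so changes by 1.1 kcal/mol.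

In this class, where 570 pairs of 377 reactions are counted, a reaction energy shifts by 1.6 kcal/mol in the median, a difference by 1.1 kcal/mol (sizes only); eight in ten differences change by 2.0 kcal/mol at most; for the 447 pairs that can be ranked at B3LYP-D3(BJ)/def2-SVP, the ranking at ωB97M-V/def2-TZVP is the same in 417, reversed in 1 and too close to call in 29; that count includes this pair.

If a further pair from the class is to be judged, the difference at ωB97M-V/def2-TZVP can be put equal to the one at B3LYP-D3(BJ)/def2-SVP, a rule that is off by 2.0 kcal/mol or less eight times out of ten; of the 447 ranked pairs the ranking survives in 417; the 1.1 kcal/mol of a difference compares with 1.6 kcal/mol for a reaction energy on its own: larger, though not double; agreement between the two settings is counted; the accuracy of either level is a separate matter.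

Carried over unchanged, this pair's difference would be off by 1.1 kcal/mol, within the 2.0 kcal/mol allowed; and a ranking is possible at B3LYP-D3(BJ)/def2-SVP (the trifluoromethyl member lower) but not at ωB97M-V/def2-TZVP.

How often such an estimate holds was counted on some computed cases of the class; for further cases it may hold less often.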